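Look at this step with me: `O=c1o[c:7](-c2ccccc2)[cH:9][cH:4][cH:2]1.CC(=O)[C:5]#[CH:1]>>CC(=O)[C:5]1=[CH:1][C@@:7]2(c3ccccc3)OC(=O)[C@@H:2]1[CH:4]=[CH:9]2`. What comes to mind first, if you have only these structures? The forecaster thought of the ring, which would have to give up some delocalization in order to react.

As drawn, from left to right, this step is a Diels-Alder reaction of a 2-pyrone with an alkyne. Partner A is `O=c1[cH:2][cH:4][cH:9][c:7](-c2ccccc2)o1`, which bears C2, C4, C7 and C9, and partner B is `[CH:1]#[C:5]C(C)=O`, which bears C1 and C5.

Now read the drawing with me. In partner A, C7 carries both the phenyl group and the ring oxygen, and C2 stands next to the ring carbonyl carbon. In partner B, C5 carries the acetyl group and C1 is the terminal carbon with its hydrogen. Two bonds form, C2-C5 and C7-C1. The product has a double bond between C4 and C9, the C5-C1 triple bond has become a double bond, C2-C4 and C9-C7 have become single bonds, and the ring oxygen and carbonyl carbon now bridge C7 and C2.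

How high should the climb be? The forecaster reasoned that the lost delocalization would push the barrier up. It reasoned that the acetyl group and the ring oxygen on C7 would pull the barrier down again. The forecaster inferred a definite figure for the free-energy barrier from that balance.

And what should the two new bonds look like at the transition state? The forecaster argued that C2-C5 should be the shorter one, since it would join the more nucleophilic ring carbon to the alkyne carbon bearing the acceptor, but it mistook C5 for the alkyne's electrophilic end, which is the terminal carbon C1. The forecaster thought that C7-C1 should be the longer one because the phenyl group and the oxygen on C7 would hold it back.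

Where should the transition state stand along the path? The forecaster judged that it would be central, given a favourable overall reaction set against the lost delocalization.

Now you leave the structures and open the calculation. The level is PBE0-D3(BJ)/def2-TZVP//B3LYP-D3(BJ)/def2-SVP in the gas phase and the energies are given in free energy (low modes after Grimme, 1 atm), unless something else is named; a barrier is counted from the separated molecules. The calculation first offers a barrier in electronic energy above the separated molecules at B3LYP-D3(BJ)/def2-SVP in the gas phase that comes to 15.3 kcal/mol. The number to hold in mind is a barrier in free energy (low modes after Grimme, 1 atm) above the separated molecules at PBE0-D3(BJ)/def2-TZVP//B3LYP-D3(BJ)/def2-SVP in the gas phase that comes to 29.9 kcal/mol. The blind forecast of 27.0 kcal/mol for the barrier in free energy (low modes after Grimme, 1 atm) above the separated molecules at PBE0-D3(BJ)/def2-TZVP//B3LYP-D3(BJ)/def2-SVP in the gas phase lies 2.9 kcal/mol under the calculated value.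

What about the far end of the step? There you meet a reaction energy of -23.3 kcal/mol in free energy (low modes after Grimme, 1 atm) between the separate, relaxed molecules of the two sides at PBE0-D3(BJ)/def2-TZVP//B3LYP-D3(BJ)/def2-SVP in the gas phase.

What does it cost each partner to reach the saddle point? The electronic distortion energy of partner A at B3LYP-D3(BJ)/def2-SVP in the gas phase, 21.4 kcal/mol, is larger than that of partner B, 12.9 kcal/mol. Against that stands an electronic interaction energy of -18.9 kcal/mol between the two distorted partners at the transition state at B3LYP-D3(BJ)/def2-SVP in the gas phase. Now look at the frontier orbitals: the gap from the HOMO of partner B to the LUMO of partner A at B3LYP-D3(BJ)/def2-SVP, 5.2 eV, is larger than the gap from the HOMO of partner A to the LUMO of partner B at B3LYP-D3(BJ)/def2-SVP, 4.5 eV.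

The path has a single stage. The saddle point has a single imaginary frequency of 497i cm-1. Of the stretching of the two forming bonds in the imaginary mode, C2-C5 makes up 44%.

Now the two new bonds. The optimised structure has C2-C5 measuring 2.24 Å at the transition state. The forecast of 2.15 Å for C2-C5 is 0.09 Å shorter than the calculated value and counts as a hit. For the second new bond, the same structure has C7-C1 measuring 2.13 Å. The forecast of 2.45 Å for C7-C1 is 0.32 Å longer than the calculated value. The guess that C2-C5 would be the shorter new bond and C7-C1 the longer does not hold. Compare the finished bonds, with C2-C5 measuring 1.53 Å at the product end of the path and C7-C1 measuring 1.52 Å.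

One definition before the next question: by bond order is meant the Wiberg bond order in the IAO basis, by charge the IAO charge, at B3LYP-D3(BJ)/def2-SVP. How far have the new bonds come? You read C2-C5 with a bond order of 0.32 at the transition state and C7-C1 with a bond order of 0.39. And the bonds of the old frameworks? The ring of partner A shows C4-C9 with a bond order of 1.50, C2-C4 with a bond order of 1.37 and C9-C7 with a bond order of 1.28, and partner B shows C5-C1 with a bond order of 2.39. The structure also has a synchronicity of 0.90 at the transition state. C2-C5 stands at 32% of its change in bond order at the transition state, and C7-C1 stands at 39% of its change in bond order. The two forming bonds have made 36% of their change in bond order on average. The blind forecast that the transition state would be central does not hold: this is an early transition state.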